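What sits on the reacting atoms? In the nitrone `C=C/[CH:6]=[N+:9](/C)[O-:1]`, C6 carries one hydrogen and a vinyl group and is double-bonded to N9. N9 carries a methyl group and O1, with a formal positive charge on N9 and a formal negative charge on O1. In the alkyne `c1ccc(C[C:8]#[CH:4])nc1`, C4 carries one hydrogen. C8 carries a methylene group, and that group links to a pyridine ring at the ring carbon next to the ring nitrogen.

Which bonds have to form? Each path forms two bonds, and the paths differ in which alkyne carbon meets which end of the nitrone. The path named substituted carbon at oxygen, `C=C/[CH:6]=[N+:9](/C)[O-:1].c1ccc(C[C:8]#[CH:4])nc1>>C=C[C@@H:6]1[N:9](C)[O:1][C:8](Cc2ccccn2)=[CH:4]1`, forms C6-C4 and O1-C8. The path named substituted carbon at carbon, `C=C/[CH:6]=[N+:9](/C)[O-:1].c1ccc(C[C:8]#[CH:4])nc1>>C=C[C@@H:6]1[N:9](C)[O:1][CH:4]=[C:8]1Cc1ccccn1`, forms C6-C8 and O1-C4. Both drawn products hold a five-membered ring of O1, N9, C6 and the two alkyne carbons. In both, C6-N9 drops to a single bond and C4-C8 drops to a double bond. In `C=C[C@H:6]1[CH:4]=[C:8](Cc2ccccn2)[O:1][N:9]1C`, C8 with its methylene group is bonded to O1; in `C=C[C@H:6]1[C:8](Cc2ccccn2)=[CH:4][O:1][N:9]1C`, C8 with that group is bonded to C6.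

What should one expect from the structures alone? The forecaster reasoned that an orbital match would place the bare C4 at oxygen, but it judged that this bias would be weak. The forecaster argued that bringing the substituent on C8 up to the substituted C6 would cost more than placing it next to O1, which would carry no substituent. The forecaster expected that the substituted carbon at oxygen path would have the lower barrier.

The setting, unless another is named: electronic energy, ωB97M-V/def2-TZVP//B3LYP-D3(BJ)/def2-SVP, the gas phase, with a barrier measured from the separated molecules. On the two barriers: the blind forecast that the substituted carbon at oxygen path would have the lower barrier does not hold: the barrier in electronic energy above the separated molecules at ωB97M-V/def2-TZVP//B3LYP-D3(BJ)/def2-SVP in the gas phase on the substituted carbon at oxygen path, 14.4 kcal/mol, and that on the substituted carbon at carbon path, 13.9 kcal/mol, are about the same.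

How wide is the gap, exactly? The barrier in electronic energy above the separated molecules at ωB97M-V/def2-TZVP//B3LYP-D3(BJ)/def2-SVP in the gas phase of the substituted carbon at carbon path and that of the substituted carbon at oxygen path lie 0.5 kcal/mol apart, which counts as about the same. Can the calculation separate the two? The substituted carbon at carbon path and the substituted carbon at oxygen path lie too close to name a winner.

A sceptic then wants to see the saddle points themselves. On both paths the reacting atoms form a ring of five atoms there, but how long are the forming bonds at that point? The optimised structure of the one path has C6-C4 at 2.17 Å and O1-C8 at 2.10 Å at the transition state of the substituted carbon at oxygen path. Its rival has C6-C8 at 2.22 Å and O1-C4 at 2.00 Å at the transition state of the substituted carbon at carbon path.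

Lengths alone leave open how much of each change has happened, and that needs a yardstick: bond orders are Wiberg bond orders in the IAO basis, at B3LYP-D3(BJ)/def2-SVP. Where on the way from the separated molecules to the ring do these structures stand? The transition state is early in both paths. Do the two new bonds of the second path differ in progress? At the transition state of the substituted carbon at carbon path, O1-C4 and C6-C8 are about equally far along. And set side by side, how do the paths compare in progress and in synchronicity? The two paths are about the same in the mean share of their change in bond order that the two forming bonds have made and the synchronicity, all at the transition state.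

What of the two rings once they are closed? The reaction energy in electronic energy between the separate, relaxed molecules of the two sides at ωB97M-V/def2-TZVP//B3LYP-D3(BJ)/def2-SVP in the gas phase on the substituted carbon at oxygen path, -46.6 kcal/mol, is lower than that on the substituted carbon at carbon path, -45.3 kcal/mol.

One check remains. The barrier in electronic energy above the separated molecules at B3LYP-D3(BJ)/def2-SVP in the gas phase on the substituted carbon at oxygen path, 10.1 kcal/mol, and that on the substituted carbon at carbon path, 9.2 kcal/mol, are about the same.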